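Student: When the hydroxyl group in this molecule moves from one end of the three-carbon unit to the other, where along the way does the energy peak, and which of the two bonds to oxygen is further along there?

Start with what the drawing shows. The reactant is `CC(CO)=C(N)N`, with labels `C[C:7](=[C:8](N)N)[CH2:9][OH:6]`. C8 carries two amino groups and is doubly bonded to C7. C7 carries a methyl group and the methylene carbon C9, and C9 holds the hydroxyl oxygen O6. In the product `[CH2:9]=[C:7](C)[C:8](N)(N)[OH:6]` the oxygen sits on C8 beside the two amino groups. To get there, C9-O6 breaks and C8-O6 forms. C8-C7 drops to a single bond, and C9-C7 rises to a double bond. The oxygen keeps its hydrogen throughout. At the transition state the reacting atoms O6, C8, C7 and C9 form a ring of four atoms.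

What would one say from the structures alone? The forecaster reasoned that the two amino groups on C8 could take up positive charge as the oxygen pulls away from C9. It reasoned that the old bond to oxygen could therefore stretch before the new one builds up. The forecaster pictured the oxygen sliding across the three carbons with no intermediate on the way, so that a single transition state should suffice. The forecaster argued that a four-centre shift of oxygen would normally be costly, but that the help from the nitrogens should bring the cost down considerably. The forecaster judged the energies of the two ends to be near balance, and it reasoned that the transition state should therefore lie in the middle of the path.

Now walk along the computed path. Two conventions come before any figure: barriers are counted from the minimum at the reactant end of the path; unless something else is named they are given in electronic energy, in the gas phase, at B3LYP-D3(BJ)/def2-SVP. Also, charges are IAO charges and bond orders are Wiberg bond orders in the IAO basis.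

Look at the two distances from O6 where the stretch opens: at 1% of the stretch of the path in which the bonds change the electronic energy at B3LYP-D3(BJ)/def2-SVP in the gas phase is 20.6 kcal/mol above the minimum at the reactant end of the path, with C8-O6 at 2.53 Å (bond order 0.03), C9-O6 at 1.56 Å (0.88).

Next, keep your eye on the same two contacts at the top of the profile. There, at 41% of that stretch the energy is 54.8 kcal/mol, with C8-O6 at 2.38 Å (bond order 0.20), C9-O6 at 2.24 Å (0.31). The climb comes out as a barrier of 54.8 kcal/mol in electronic energy above the minimum at the reactant end of the path at B3LYP-D3(BJ)/def2-SVP in the gas phase. A single-point energy on the same geometry gives a barrier of 51.3 kcal/mol in electronic energy above the minimum at the reactant end of the path at ωB97M-V/def2-TZVP//B3LYP-D3(BJ)/def2-SVP in the gas phase.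

With the path walked, your questions and the forecast can be settled one by one. On the height: the blind forecast of 33.0 kcal/mol for the barrier in electronic energy above the minimum at the reactant end of the path at B3LYP-D3(BJ)/def2-SVP in the gas phase came out 21.8 kcal/mol too low. As for the sequence of the two bonds to oxygen, the blind forecast that C9-O6 would change before C8-O6 along the path holds: along the path C8-O6 lags behind C9-O6. The forecast that the transition state would be central holds: judged by how far the bond changes have come, the transition state is central. Concerning the profile as a whole, the forecast that the path would run in one stage holds: the path has a single stage.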